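Bonds for `C/[CH:4]=[C:1](C)/[N:9]=[C:2](/N)O>>C[CH:4]1[N:9]2[C:2](N)(O)[C:1]21C`: C2-C1 and C4-N9 have to form, and C1-C4 and C2-N9 each drop to a single bond. This step is classed by the bonds that change in it: a carbon-carbon bond forms, a carbon-nitrogen bond forms, a carbon-carbon double bond becomes a single bond and a carbon-nitrogen double bond becomes a single bond; the other members are steps that start from one molecule, taken from a public data set and computed anew, that share this pattern. In the steps of one class the same bonds change and the same ones share an atom; the members have at most 9 non-hydrogen atoms.

The reactant is an open chain with one nitrogen in it, and the four reacting atoms run C4, C1, N9, C2 along that chain. It holds two double bonds, C1-C4 and C2-N9, linked by the single bond from C1 to N9. C4 carries a methyl group and one hydrogen. C1 carries a methyl group. N9 carries no hydrogen and no group of its own, just its two chain neighbours. C2 carries an amino group and a hydroxyl group on the same carbon. Each end of the reacting chain bonds to the atom two places along it: C2 to C1, and C4 to N9. The product is a bicycle of two three-membered rings that share the edge between C1 and N9, one ring being C1, N9, C4 and the other C1, N9, C2. C1 now bears C2, C4 and N9 beside its methyl group, and N9 now bears C1, C2 and C4.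

The geometries come from B3LYP-D3(BJ)/def2-SVP; the barriers, electronic energies in the gas phase, count from the minimum at the reactant end of the path. Between B3LYP/def2-SVP and B3LYP-D3(BJ)/def2-SVP this step's barrier moves by -0.9 kcal/mol: from 74.0 kcal/mol to 73.1 kcal/mol. The 91 steps of its class computed alike show -0.4 kcal/mol in the median for that change, eight of ten between -1.6 kcal/mol and +0.5 kcal/mol: this step lies inside that span. In the median the class hardly moves, by -0.4 kcal/mol: what matters is the allowance; the barrier at B3LYP-D3(BJ)/def2-SVP of a next step computed alike is estimated by its barrier at B3LYP/def2-SVP with the class's median added, give or take 1.2 kcal/mol: it held in eight of ten or more of these steps. With nothing added this step's barriers at B3LYP/def2-SVP and at B3LYP-D3(BJ)/def2-SVP lie 0.9 kcal/mol apart; the class's median added gives a sum of 73.6 kcal/mol, 0.5 kcal/mol away: within the allowance. The 91 steps counted include this step.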